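`c1ccc(/[CH:8]=[CH:2]\[CH2:1][SiH3:4])cc1>>c1ccc([C@H:8]([SiH3:4])[CH:2]=[CH2:1])cc1` and `CC(=O)c1ccc(/[CH:8]=[CH:2]\[CH2:1][SiH3:4])cc1>>CC(=O)c1ccc([C@H:8]([CH:2]=[CH2:1])[SiH3:4])cc1`

As drawn, from left to right, either reaction is a 1,3-silyl shift of an allylsilane.

Same in the phenyl member and the 4-acetylphenyl member: a three-carbon allyl chain of C1, C2 and C8, with the silyl group, silicon atom Si4, on the methylene end C1. C2-C8 is the double bond in each reactant, drawn Z, and C8 carries one hydrogen and an aromatic ring. Bonds as drawn, for both reactions: Si4-C8 forms and Si4-C1 breaks. C2-C8 drops to a single bond and C1-C2 rises to a double bond. The silyl group keeps its three hydrogens.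

The one change is the group on C8. In the phenyl member it is an unsubstituted benzene ring. In the 4-acetylphenyl member, the same ring carries an acetyl group, a methyl ketone, para to the ring carbon bonded to C8. So the ring stands directly on an atom that gains a bond, while the acetyl group sits further off, across the ring, and none of its bonds change as drawn.

Products: C8 carries hydrogen, the silyl group, the aromatic ring and a vinyl group made of C2 and C1, with C1 as its terminal methylene. Those are four different substituents, so C8 is a stereocentre in each product.

The zero of both barriers is the reactant at its lowest located minimum; the level and the medium stay the same throughout: B3LYP-D3(BJ)/def2-SVP, in the gas phase; two barriers that lie 1.0 kcal/mol or less apart count as too close to call; the geometries come from B3LYP-D3(BJ)/def2-SVP for both kinds of energy, the harmonic frequencies from the same level; 298.15 K and 1 atm, ideal gas, are the conditions of the free energies.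

The phenyl member's barrier stands at 48.6 kcal/mol and the 4-acetylphenyl member's at 47.5 kcal/mol in electronic energy: the 4-acetylphenyl member has the lower one, by 1.1 kcal/mol.

In free energy one finds a barrier of 48.3 kcal/mol for the phenyl member and of 47.3 kcal/mol for the 4-acetylphenyl member; at 1.0 kcal/mol apart the two are too close to call.

From electronic energy to free energy the phenyl member's barrier moves by -0.3 kcal/mol and the 4-acetylphenyl member's by -0.2 kcal/mol; with its sign, as the 4-acetylphenyl member's barrier less the phenyl member's, the gap reads -1.1 kcal/mol and then -1.0 kcal/mol: a move of 0.1 kcal/mol.

For the 245 pairs counted in this class, which 186 reactions make up, barriers move by 0.4 kcal/mol in the median, gaps by 0.3 kcal/mol, each taken without its sign; in eight of ten pairs the gap moves by 0.6 kcal/mol at most; among the 158 pairs with a called gap in electronic energy the order is the same in free energy for 145, the other way round for none and too close to call for 13; the count holds this pair too.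

With a further pair of the class in view, carry the gap over from electronic energy to free energy unchanged and allow 0.6 kcal/mol, which covers eight cases of ten; a barrier by itself moves by 0.4 kcal/mol in the median, more than a gap (0.3 kcal/mol) but less than twice as far; what is counted is how the change of the kind of energy carries through a pair, not the error of the harmonic treatment.

For this pair the gap's move is 0.1 kcal/mol: within the 0.6 kcal/mol of eight in ten; the order of the two is called in electronic energy and too close to call in free energy.

How often such an estimate holds was counted on some computed cases of the class; for further cases it may hold less often.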